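How far does the barrier of this step differ from one level of theory to the next?

Let us take it slowly, and start with the drawing, `CC(=O)/[C:1](C)=[S+:9]/[O-:2].C[C:5]#[C:8]Br>>CC(=O)[C@:1]1(C)[S:9][O:2][C:5](C)=[C:8]1Br`. On the left, C1 carries a methyl group and an acetyl group and is double-bonded to S9. S9 carries O2, with the formal positive charge on S9 and the formal negative charge on O2. In the partner, C8-C5 is a triple bond, with a methyl group on C5 and a bromine atom on C8.

Now compare the right-hand side. Two bonds form, C1-C8 and O2-C5, and the product holds a ring of five atoms: C1, S9, O2, C5 and C8. C1-S9 drops to a single bond, and C8-C5 is drawn there as a double bond, with the methyl group and the bromine atom still in their places and the acetyl group still on C1.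

The step drawn here, read from left to right, is a 1,3-dipolar cycloaddition of a sulfine (a thiocarbonyl oxide) to an alkyne. This sulfine has two forms, and this step starts from the one with the larger group on carbon across from the oxygen; its barrier and reaction energy count from that form alone.

The saddle point and the minima on both sides were optimised at B3LYP-D3(BJ)/def2-SVP, and every other level is a single point on those geometries. In that saddle point the reacting atoms form a ring of five atoms, and the non-reacting carbonyl group on C1 is s-cis. So your question divides in two. What does each change of level do to the barrier? And what height of barrier stands at each level?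

Before any energy, we need the setting. The setting, unless another is named: electronic energy, B3LYP-D3(BJ)/def2-SVP, the gas phase, with a barrier measured from the separated molecules.

Take the shifts, and begin with the two levels that share one basis set. In electronic energy in the gas phase, the change from B3LYP-D3(BJ)/def2-SVP to B3LYP/6-31G(d)//B3LYP-D3(BJ)/def2-SVP raises the barrier, counted from the separated molecules, by 9.9 kcal/mol. Its partner on that basis set comes next. In electronic energy in the gas phase, the change from B3LYP-D3(BJ)/def2-SVP to M06-2X/6-31G(d)//B3LYP-D3(BJ)/def2-SVP raises the barrier, counted from the separated molecules, by 3.9 kcal/mol.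

Then come the two levels that share the other basis set. In electronic energy in the gas phase, the change from B3LYP-D3(BJ)/def2-SVP to PBE0-D3(BJ)/def2-TZVP//B3LYP-D3(BJ)/def2-SVP raises the barrier, counted from the separated molecules, by 7.0 kcal/mol. One level of the four remains. In electronic energy in the gas phase, the change from B3LYP-D3(BJ)/def2-SVP to ωB97M-V/def2-TZVP//B3LYP-D3(BJ)/def2-SVP raises the barrier, counted from the separated molecules, by 9.6 kcal/mol.

Now for the second half of your question, the barriers themselves, in the same order and with the geometry's own level at the head. With the saddle point and the minima on both sides kept as optimised at B3LYP-D3(BJ)/def2-SVP, the barrier in electronic energy above the separated molecules in the gas phase comes to 14.2 kcal/mol at B3LYP-D3(BJ)/def2-SVP, 24.1 kcal/mol at B3LYP/6-31G(d), 18.1 kcal/mol at M06-2X/6-31G(d), 21.2 kcal/mol at PBE0-D3(BJ)/def2-TZVP and 23.8 kcal/mol at ωB97M-V/def2-TZVP.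

The other end of the step deserves the same care, so let us ask what separates the two sides. The geometry's own level comes with a reaction energy of -66.6 kcal/mol between the separate, relaxed molecules of the two sides, in electronic energy at B3LYP-D3(BJ)/def2-SVP in the gas phase. The two levels that share a basis set give a reaction energy of -54.8 kcal/mol between the separate, relaxed molecules of the two sides, in electronic energy at B3LYP/6-31G(d)//B3LYP-D3(BJ)/def2-SVP in the gas phase and a reaction energy of -70.9 kcal/mol between the separate, relaxed molecules of the two sides, in electronic energy at M06-2X/6-31G(d)//B3LYP-D3(BJ)/def2-SVP in the gas phase. The remaining pair gives a reaction energy of -57.8 kcal/mol between the separate, relaxed molecules of the two sides, in electronic energy at PBE0-D3(BJ)/def2-TZVP//B3LYP-D3(BJ)/def2-SVP in the gas phase and a reaction energy of -58.0 kcal/mol between the separate, relaxed molecules of the two sides, in electronic energy at ωB97M-V/def2-TZVP//B3LYP-D3(BJ)/def2-SVP in the gas phase.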